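The question is what changes in the step `Fc1ccc([C:9]#[N+:6][CH2-:1])cc1.c1coc([C:3]#[CH:8])n1>>Fc1ccc([C:9]2=[N:6][CH2:1][CH:8]=[C:3]2c2ncco2)cc1`, and how that step stands within its class.

The step drawn here, read from left to right, is a 1,3-dipolar cycloaddition of a nitrile ylide to an alkyne.

Two bonds have to form, C9-C3 and C1-C8, and none of the drawn bonds has to break. C3-C8, a triple bond in the alkyne, is a double bond in the product. The triple bond at N6 in the ylide likewise appears as a double bond to C9 in the product.

The ylide `Fc1ccc([C:9]#[N+:6][CH2-:1])cc1` is an open chain of three reacting atoms, C9, N6 and C1. C9 carries a para-fluorophenyl group, N6 bears a formal positive charge, and C1 is a methylene end with a formal negative charge.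

The alkyne `c1coc([C:3]#[CH:8])n1` has a terminal carbon, C8, which carries one hydrogen, and an inner carbon, C3, which carries an oxazole ring. That ring has five members, and its point of attachment is the ring carbon lying between the ring oxygen and the ring nitrogen.

The product `Fc1ccc([C:9]2=[N:6][CH2:1][CH:8]=[C:3]2c2ncco2)cc1` is a single neutral molecule with a new ring of five members, one nitrogen and four carbons. Read in sequence, this ring runs C9, N6, C1, C8, C3 and back to C9. The methylene end has bonded to the hydrogen-bearing alkyne carbon, and the aryl-bearing C9 has bonded to the oxazole-bearing C3. The para-fluorophenyl group and the oxazole ring therefore stand on adjacent atoms of the new ring.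

All energies are electronic energies in the gas phase; reaction energies are differences between the separate, relaxed molecules of the two sides; both levels are run on one set of geometries, from B3LYP-D3(BJ)/def2-SVP. From M06-2X/def2-TZVP to ωB97M-V/def2-TZVP this step's reaction energy goes from -92.0 kcal/mol to -96.9 kcal/mol, a shift of -4.9 kcal/mol. Within the class, over 296 counted steps, the median shift is -4.8 kcal/mol, with eight of ten between -5.7 kcal/mol and -4.2 kcal/mol; this step is among those counted and lies inside that span. Given a further step of the class, take 4.8 kcal/mol off the value at M06-2X/def2-TZVP, and the result estimates its reaction energy at ωB97M-V/def2-TZVP, with a margin of 0.9 kcal/mol (how far the span above reaches from its median); the margin is on the shift between the two levels alone, not on how accurate either level is. This step by the rule: -92.0 kcal/mol less 4.8 kcal/mol comes to -96.8 kcal/mol, against -96.9 kcal/mol at ωB97M-V/def2-TZVP, 0.1 kcal/mol away, inside the margin.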